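`C[C@@:2]1([C:6]#[N:9])CN1`

What sits on the reacting atoms? C2 carries a methyl group and a cyano group, and it is also a member of a three-membered ring, whose other two members are a methylene carbon and a nitrogen bearing one hydrogen. The step as drawn is `C[C@@:2]1([C:6]#[N:9])CN1>>C[C@@:2]1([N+:9]#[C-:6])CN1`.

The bonds that change in this step: a carbon-nitrogen bond forms and a carbon-carbon bond breaks; the members of its class, steps that start from one molecule, drawn from two public data sets and recomputed here, share this pattern. The sorting looks at the changing bonds and at which of them share an atom, at nothing beyond in the molecule; the members hold up to 10 non-hydrogen atoms.

How are the reacting atoms linked in the reactant? They form a chain of three: C2, C6 and N9. C2 is a stereocentre with four different non-hydrogen neighbours: the methyl carbon, the two other ring atoms and C6. C6 is the cyano carbon, joined to C2 on one side and by a triple bond to N9 on the other. N9 stands at the end of the chain and has no further neighbour. No atom carries a formal charge.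

Which bonds are at stake? C2-C6 breaks and C2-N9 forms, and the two bonds share C2. The product is an isomer of the reactant.

What is new in the product? C2 now bears an isocyano group through N9, which carries a formal positive charge, while C6 is the terminal atom and carries a formal negative charge.

Both barriers are electronic energies in the gas phase, counted from the minimum at the reactant end of the path, on geometries from B3LYP-D3(BJ)/def2-SVP.

At M06-2X/def2-TZVP this step's barrier is 58.3 kcal/mol, at ωB97M-V/def2-TZVP 57.2 kcal/mol: a move by -1.1 kcal/mol. The 297 steps of its class computed alike show -0.6 kcal/mol in the median for that change, eight of ten between -1.4 kcal/mol and +2.3 kcal/mol: this step lies inside that span. The class moves by -0.6 kcal/mol in the median, by less than its allowance; on a single step the median may help or not; for a next step computed alike expect the barrier at ωB97M-V/def2-TZVP within 2.9 kcal/mol of its barrier at M06-2X/def2-TZVP plus the class's median: the sum lay that near in eight of ten or more of the steps counted. Taken as it is, this step's barrier at M06-2X/def2-TZVP misses the one at ωB97M-V/def2-TZVP by 1.1 kcal/mol; once the median is added the distance is 0.5 kcal/mol (the sum: 57.7 kcal/mol): within the allowance. This step is one of the 297 steps counted.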